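`COc1ccc([C@H:1]([CH:8]=[CH2:7])[S:3][C:2]#[N:5])cc1`

Take C1 in `[CH2:7]=[CH:8][C@H:1]([S:3][C:2]#[N:5])c1ccc(OC)cc1`, and tell me what it carries. You see a methoxyphenyl ring, a vinyl group and the sulfur S3. C8 and C7 make up that vinyl group, with C8 next to C1 and C7 as its methylene end. And what sits on the sulfur? A cyano group, with C2 triple-bonded to N5.

Now set this beside `COc1ccc(/[CH:1]=[CH:8]\[CH2:7][N:5]=[C:2]=[S:3])cc1`. What has happened to the bonds? The new bond N5-C7 forms, and S3-C1 breaks. C1-C8 rises to a double bond, while C8-C7 drops to a single bond. C2-S3 rises to a double bond, and N5-C2 drops to a double bond. As drawn, from left to right, this step is a [3,3]-sigmatropic rearrangement of an allylic cyanate or thiocyanate to an isocyanate or isothiocyanate.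

At the saddle point the reacting atoms form a ring of six atoms. That saddle point and the minima on both sides were optimised at B3LYP-D3(BJ)/def2-SVP, and every other level you meet here is a single point on those geometries. So what does each level make of the barrier? What does each make of the reaction energy? And how far does each barrier stand from the one at the level of the geometry?

You need one convention before any energy: barriers are counted from the reactant at its lowest located minimum; unless something else is named they are given in electronic energy, in the gas phase, at B3LYP-D3(BJ)/def2-SVP. How high is the saddle point, then? At the level of its own optimisation, the calculation gives a barrier in electronic energy above the reactant at its lowest located minimum at B3LYP-D3(BJ)/def2-SVP in the gas phase that comes to 15.2 kcal/mol. The next single point yields a barrier in electronic energy above the reactant at its lowest located minimum at B3LYP/6-31G(d)//B3LYP-D3(BJ)/def2-SVP in the gas phase that comes to 14.3 kcal/mol. The remaining single point delivers a barrier in electronic energy above the reactant at its lowest located minimum at M06-2X/def2-TZVP//B3LYP-D3(BJ)/def2-SVP in the gas phase that comes to 24.8 kcal/mol.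

Now turn to the two ends of the step, `C=C[C@H](SC#N)c1ccc(OC)cc1` and `COc1ccc(/C=C\CN=C=S)cc1`. The level of the geometry has a reaction energy in electronic energy between the separate, relaxed molecules of the two sides at B3LYP-D3(BJ)/def2-SVP in the gas phase that comes to -14.3 kcal/mol. The next single point comes with a reaction energy in electronic energy between the separate, relaxed molecules of the two sides at B3LYP/6-31G(d)//B3LYP-D3(BJ)/def2-SVP in the gas phase that comes to -11.6 kcal/mol. The remaining one comes with a reaction energy in electronic energy between the separate, relaxed molecules of the two sides at M06-2X/def2-TZVP//B3LYP-D3(BJ)/def2-SVP in the gas phase that comes to -7.7 kcal/mol.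

What separates the barriers, level by level? Keep the same order as before, and you can read each shift in turn. For the next single point, set against B3LYP-D3(BJ)/def2-SVP, B3LYP/6-31G(d)//B3LYP-D3(BJ)/def2-SVP moves the barrier, counted from the reactant at its lowest located minimum, by 0.9 kcal/mol, which counts as about the same, both in electronic energy in the gas phase. For the remaining one, set against B3LYP-D3(BJ)/def2-SVP, M06-2X/def2-TZVP//B3LYP-D3(BJ)/def2-SVP raises the barrier, counted from the reactant at its lowest located minimum, by 9.6 kcal/mol, both in electronic energy in the gas phase.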